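`CC(=O)[CH:7]=[N+:9]=[N-:1].C[C:2](C)=[N:5]CC#N`

Begin with the bonds: C7-C2 and N1-N5 have to be made in this reaction, and none has to be broken outright: `CC(=O)[CH:7]=[N+:9]=[N-:1].C[C:2](C)=[N:5]CC#N>>CC(=O)[C@@H:7]1[N:9]=[N:1][N:5](CC#N)[C:2]1(C)C`. The step drawn here, read from left to right, is a 1,3-dipolar cycloaddition of a diazo compound to an imine.

What are you looking at on the left? The diazo compound is a chain of three atoms: C7, N9 and N1. C7 is the carbon end, and it carries one hydrogen and an acetyl group. N9, in the middle of the chain, bears a formal plus charge, and N1, at the open end, bears a formal minus charge. As drawn, C7 is double-bonded to N9, and N9 is double-bonded to N1.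

And the partner? The imine has one carbon-nitrogen double bond, C2-N5. C2 carries two methyl groups and no hydrogen. N5 carries a methylene group, and that methylene group bears the cyano group.

Which end meets which? The carbon end of the chain, C7, bonds to the imine carbon, C2. The nitrogen end, N1, bonds to the imine nitrogen, N5. What becomes of the double bonds? C7-N9 drops to a single bond, and C2-N5 drops to a single bond. N9 and N1 are joined by a double bond on both sides of the arrow as drawn.

What stands on the right? A new ring of five atoms, closed by the two new bonds and free of formal charges. C7 is drawn there as a stereocentre, with its hydrogen and its acetyl group. C2 bears its two methyl groups, and N5 bears its cyano-tipped methylene group.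

Counted from the separated molecules; in this class two molecules meet at the saddle point; all at B3LYP-D3(BJ)/def2-SVP, geometries and harmonic frequencies too, as ideal gases at 298.15 K and 1 atm each. The Gibbs free energy of activation is the electronic barrier plus the changes in zero-point energy and thermal enthalpy, plus the entropy term, which is minus the temperature times the change in entropy. In electronic energy 18.1 kcal/mol, in free energy 34.7 kcal/mol: this reaction's correction comes to +16.6 kcal/mol. Two molecules become one unit at the saddle point, so free motion turns into vibration: the entropy term alone comes to +15.8 kcal/mol. 54 reactions of the class are counted: their median correction is +14.7 kcal/mol, and four of five run from +13.8 kcal/mol to +15.8 kcal/mol; here it lies over that range. Among these reactions a correction of +14.7 kcal/mol brought the electronic barrier to the one in free energy, within a margin of 1.1 kcal/mol, in at least four cases in five. This reaction's own sum, 32.8 kcal/mol, misses the computed 34.7 kcal/mol by 1.9 kcal/mol: outside the margin.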